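Let me start with what the forecaster could see, and what it could not. It had the structures, the bonds that change, the level, the medium and what was asked. It had no number from the calculation. Here is the step as it was drawn: `C=[N:3][CH2:8][O:7][CH:9](C)C>>C=[N:3][CH:9](C)C.[O:7]=[CH2:8]`.

Read it with me. N3 carries a methylene end by a double bond and is joined on its other side to C8. C8 is joined to O7, and O7 is joined to C9, the central carbon of the isopropyl group. What has to happen? C9-N3 forms, C9-O7 breaks and C8-N3 breaks. C8-O7 rises to a double bond, and that pair of atoms leaves as formaldehyde. The reacting atoms N3, C8, O7 and C9 form a ring of four atoms at the transition state.

What would you guess from that alone? The forecaster reasoned that a thermal shift of an alkyl group across four centres would have no good orbital pathway. It reasoned that two single bonds breaking in a four-membered array should keep the barrier above ordinary pericyclic values. Some relief should come from the departure of a stable closed-shell molecule with a strong new double bond.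

And the bonds? The forecaster expected both breaking bonds to be substantially stretched at the saddle point. It expected C8-N3 to be less extended than C9-O7, with C9-O7 breaking in a more carbocation-like way. The forecaster pictured each of these bonds midway through its change, and it concluded that the transition state should sit centrally on the path.

Now to the calculation. One convention comes along with the numbers: energies are given in electronic energy at ωB97M-V/def2-TZVP//B3LYP-D3(BJ)/def2-SVP in the gas phase, unless something else is named, and a barrier is counted from the minimum at the reactant end of the path.

How high is the climb, then? The calculation gives a barrier in electronic energy above the minimum at the reactant end of the path at ωB97M-V/def2-TZVP//B3LYP-D3(BJ)/def2-SVP in the gas phase that comes to 73.3 kcal/mol. The blind forecast of 49.0 kcal/mol for the barrier in electronic energy above the minimum at the reactant end of the path at ωB97M-V/def2-TZVP//B3LYP-D3(BJ)/def2-SVP in the gas phase was 24.3 kcal/mol too low. The step as a whole comes with a reaction energy of 8.4 kcal/mol in electronic energy between the minima at the two ends of the path at ωB97M-V/def2-TZVP//B3LYP-D3(BJ)/def2-SVP in the gas phase.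

Turn now to the bonds that are cut, starting with the link between oxygen and the isopropyl group. The optimised structures carry C9-O7 measuring 1.44 Å at the reactant end of the path and C9-O7 measuring 2.30 Å at the transition state. The forecast of 2.10 Å for C9-O7 was 0.20 Å too short.

What about the link between the methylene carbon and nitrogen? Here the computed structures set C8-N3 measuring 1.45 Å at the reactant end of the path beside C8-N3 measuring 1.48 Å at the transition state. The forecast of 1.95 Å for C8-N3 was 0.47 Å too long.

And the bond that is being made? Along the path you find C9-N3 measuring 2.19 Å and C9-N3 measuring 1.46 Å at the product end of the path.

Lengths give you one view of the step. For a second view you need a convention: by bond order is meant the Wiberg bond order in the IAO basis, by charge the IAO charge, at B3LYP-D3(BJ)/def2-SVP.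

How do the two breaking bonds compare in those terms? Here the bond order of C9-O7 at the transition state, 0.34, is smaller than that of C8-N3, 0.91. The remaining two bonds show C9-N3 with a bond order of 0.34 at the transition state and C8-O7 with a bond order of 1.16.

What happens on the atoms of the ring? The oxygen O7 carries -0.40 e on O7 at the reactant end of the path and -0.61 e on O7 at the transition state. The nitrogen N3 has -0.27 e on N3 at the reactant end of the path and -0.17 e on N3 at the transition state.

Now the sequence of events: along the path the bonds change in one stage, and along the path C9-O7 changes before C8-N3. You can also note a synchronicity of 0.61 at the transition state.

How far has each bond come? C9-O7 stands at 64% of its change in bond order at the transition state; C9-N3 stands at 34% of its change in bond order; C8-N3 stands at 9% of its change in bond order. On average the three forming and breaking bonds stand at 36% of their change in bond order. The blind forecast that the transition state would be central does not hold: the saddle point is early.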